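Put this step on the board and read it with me: `CS[C:5]#[CH:6].C[BH:1]C>>CS/[CH:5]=[CH:6]/[B:1](C)C`. On seeing these structures the forecaster thought that the empty orbital on boron would reach for the triple bond at C6. The step drawn here, read from left to right, is a hydroboration of an alkyne by a free monomeric borane, boron and hydrogen adding to one side over four centres. Partner A is `[CH:6]#[C:5]SC`, which bears C5 and C6, and partner B is `C[BH:1]C`, which bears B1 and H1.

Now read the labels, the way you would at your desk. Partner A has a triple bond between C5 and C6. C5 carries the sulfur, and the sulfur carries a methyl group. C6 carries one hydrogen and closes the chain. In partner B, B1 carries two methyl groups and H1. What do you find on the other side of the arrow? C5 and C6 are joined by a double bond there. C5 holds the sulfur and the former H1, while C6 holds its own hydrogen and B1 with its two methyl groups. Which bonds must change, then? C6-B1 forms, C5-H1 forms and B1-H1 breaks.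

How high should the climb be? The forecaster reasoned that the electronic barrier would be low because the contact of boron with the alkyne would assist the hydride transfer. It reasoned that the free-energy barrier would come mostly from the entropy lost when two molecules combine. And what about the look of the transition state? The forecaster expected it to be early. The bond from B1 to H1 should be stretched only a little beyond its resting length, and the forming bond from B1 to C6 should still be clearly longer than its final value. The alkyne should have started to bend only slightly. The forecaster guessed a figure for the barrier and a length for each of those two bonds.

Now turn to the calculation, one quantity at a time. It locates a saddle point with a single imaginary frequency of 373i cm-1. The path runs in one stage.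

Take the new bond at boron. The calculation has C6-B1 measuring 1.55 Å at the product end of the path and C6-B1 measuring 1.71 Å at the transition state. The forecast of 1.78 Å for C6-B1 is 0.07 Å longer than the calculated value and counts as a hit.

Then the bond that must break. The optimised structures have B1-H1 measuring 1.22 Å at the reactant end of the path and B1-H1 measuring 1.26 Å at the transition state. The forecast of 1.32 Å for B1-H1 is 0.06 Å longer than the calculated value and counts as a hit.

Now the new partner of the migrating hydrogen. For this bond the optimised geometries have C5-H1 measuring 1.89 Å and C5-H1 measuring 1.10 Å at the product end of the path.

You need a yardstick now: the charges are IAO charges and the bond orders are of Wiberg's kind, in the IAO basis, at B3LYP-D3(BJ)/def2-SVP. How far has each bond come? The saddle point carries a C6-B1 bond order of 0.64 at the transition state, a C5-H1 bond order of 0.13 and a B1-H1 bond order of 0.76. Put as progress, C6-B1 has covered 57% of the way to its product bond order, C5-H1 has covered 14% of the way to its product bond order, and B1-H1 has covered 21% of the way to its product bond order. On average the three forming and breaking bonds stand at 30% of their change in bond order. On the look of this point: the blind forecast that the transition state would be early holds: this is an early transition state. Along the path C5-H1 lags behind C6-B1, and along the path C6-B1 changes before B1-H1. What moves in the imaginary mode? C5-H1 makes up 94% of the stretching of the three forming and breaking bonds in the imaginary mode.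

Which way does charge travel between the two molecules? Partner A has given up 0.26 e of charge at the transition state, and partner B has taken up 0.26 e of charge at the transition state. For boron itself, compare B1 with a charge of 0.21 e at the reactant end of the path and B1 with a charge of 0.02 e at the transition state. And the frontier orbitals? The gap from the HOMO of partner B to the LUMO of partner A at B3LYP-D3(BJ)/def2-SVP, 8.2 eV, is larger than the gap from the HOMO of partner A to the LUMO of partner B at B3LYP-D3(BJ)/def2-SVP, 5.5 eV.

Now the energies. Unless something else is named, an energy here is a free energy (harmonic, 1 M) at ωB97M-V/def2-TZVP on geometries from B3LYP-D3(BJ)/def2-SVP in the gas phase, and a barrier is counted from the separated molecules. What does it take to bend the two molecules into their shapes at the saddle point? The electronic distortion energy of partner B at B3LYP-D3(BJ)/def2-SVP in the gas phase, 21.3 kcal/mol, is larger than that of partner A, 9.4 kcal/mol. Next comes an electronic interaction energy of -31.3 kcal/mol between the two distorted partners at the transition state at B3LYP-D3(BJ)/def2-SVP in the gas phase.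

Where does the step end up? The calculation reports a -41.8 kcal/mol reaction energy in free energy (harmonic, 1 M) between the separate, relaxed molecules of the two sides at ωB97M-V/def2-TZVP//B3LYP-D3(BJ)/def2-SVP in the gas phase.

And the climb itself, how high is it? The answer is a 13.8 kcal/mol barrier in free energy (harmonic, 1 M) above the separated molecules at ωB97M-V/def2-TZVP//B3LYP-D3(BJ)/def2-SVP in the gas phase. The blind forecast of 13.0 kcal/mol for the barrier in free energy (harmonic, 1 M) above the separated molecules at ωB97M-V/def2-TZVP//B3LYP-D3(BJ)/def2-SVP in the gas phase lies 0.8 kcal/mol under the calculated value and counts as a hit.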